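Let us begin at the reactant end of the path, before any bond has started to change, and put the whole step on the board: `C[Si:9](C)(C)[C@H:8]1[CH:6]=[CH:7][C:1]([N+](=O)[O-])=[CH:4]1>>C[Si:9](C)(C)[C@@H:6]1[CH:8]=[CH:4][C:1]([N+](=O)[O-])=[CH:7]1`.

The step drawn here, read from left to right, is a [1,5]-sigmatropic shift of a silyl group around a cyclopentadiene ring.

What do you see on the left? A ring of five carbon atoms: C8, C6, C7, C1 and C4, in that order around the ring, with C4 joined back to C8. Four of these carbons belong to double bonds: C6-C7 is one double bond and C1-C4 is the other. The fifth, C8, is the saturated ring carbon. It holds one hydrogen and the silicon atom Si9, and Si9 carries three methyl groups, so you are looking at a trimethylsilyl group on the ring. C1 carries a nitro group. C6, C7 and C4 each carry one hydrogen.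

Where does the nitro group stand relative to the silicon? Walk around the ring from C8. On one side you meet C4 and then C1, so a single ring carbon, C4, lies between the carbon with the silyl group and the carbon with the nitro group. On the other side you meet C6, a direct ring neighbour of C8, and C6 bears a hydrogen and no other group.

Which bonds change? Si9-C8 breaks and Si9-C6 forms, so the silyl group passes from one ring carbon to its neighbour. The hydrogens and the nitro group keep their atoms. The double bonds have to shift as well. C8-C4 rises to a double bond, and C7-C1 rises to a double bond. C6-C7 drops to a single bond, and C1-C4 drops to a single bond.

What stands on the right, then? C6 is now the saturated ring carbon, holding its hydrogen and the silyl group. The nitro group is still on C1, and now C7 is the single ring carbon between the two substituted positions. Read in that direction, the ring has the same sequence of atoms and groups as the reactant. Compare `C[Si](C)(C)[C@H]1C=CC([N+](=O)[O-])=C1` with `C[Si](C)(C)[C@@H]1C=CC([N+](=O)[O-])=C1`: the two differ in one mark, at the ring carbon that holds silicon.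

At B3LYP-D3(BJ)/def2-SVP in the gas phase: electronic energies, counted from the minimum at the reactant end of the path; a bond's progress is the share made of its change in Wiberg bond order between the path's two ends.

The barrier comes to 13.7 kcal/mol, the reaction energy to 0.0 kcal/mol.

The saddle point in numbers: Si9-C6 2.24 Å (bond order 0.35) and Si9-C8 2.24 Å (bond order 0.35).

The 152 steps of its class, computed alike, have a median of 51% for how far the two forming and breaking bonds have come at the saddle point, and eight of ten lie between 49% and 54%; here it is 50% on the mean: this step lies at the lower edge of that span, within a point of its end.

Halved at the median of their reaction energies, +1.4 kcal/mol, these steps show a median of 50% at the saddle points of the half with the lower reaction energies and of 52% in the other half: in this class the bonds have come less far at the saddle points of the steps with the lower reaction energies; this step is of the half with the lower reaction energies.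

Beside two other classes computed alike, from the most downhill on, each with its median reaction energy and the median of how far the bonds have come at its saddle points: an intramolecular Diels-Alder reaction, 166 steps: -36.3 kcal/mol, 35%; a [2+2] cycloaddition of two ketenes to a cyclobutane-1,3-dione, 68 steps: -27.8 kcal/mol, 39%; this step's class, 152 steps: +1.4 kcal/mol, 51%.

Eight of ten or more of the steps of this step's class keep within 3 points of its median; allow for as much on a next step of the class; less far the lower that next step's reaction energy.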